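I read the groups off the drawing before anything else: `CNC(=O)[C@H]1C[C@H:4]2[CH:5]=[CH:3][C@@H:9]1[C:6](=O)[O:7]2>>O=[C:6]=[O:7].CNC(=O)[C@H]1C[CH:4]=[CH:5][CH:3]=[CH:9]1`. The reactant is a six-membered carbon ring with a lactone bridge across it. C4 carries the bridge oxygen O7 and has a methylene as its neighbour in the ring. C9 carries the carbonyl carbon C6 of the bridge. The ring carbon beside C9 holds the methyl amide group, and the double bond C3-C5 lies between C4 and C9.

Two bonds have to go for the bridge to leave. C9-C6 breaks, and C4-O7 breaks. The bridge departs as carbon dioxide, and O7-C6 rises to a double bond. Back in the ring, C3-C5 drops to a single bond. C9-C3 rises to a double bond, and C5-C4 rises to a double bond. What remains is a ring diene that still has the methyl amide group on one of its two saturated carbons.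

As drawn, from left to right, this step is a retro-Diels-Alder loss of carbon dioxide from the bicyclic adduct of a 2-pyrone and an alkene.

The saddle point and the minima on both sides were optimised at B3LYP-D3(BJ)/def2-SVP, and every other level here is a single point on those structures. That leaves three things I want to know. How high is the saddle point above the bicyclic reactant? Where do the separated products end up relative to it? And what does each other level give for this same saddle point?

For the energies, unless something else is named, an energy here is an electronic energy at B3LYP-D3(BJ)/def2-SVP in the gas phase, and a barrier is counted from the reactant at its lowest located minimum. The step from this reactant comes with a barrier of 30.4 kcal/mol in electronic energy above the reactant at its lowest located minimum at B3LYP-D3(BJ)/def2-SVP in the gas phase. For the overall step, the calculation finds a -3.9 kcal/mol reaction energy in electronic energy between the separate, relaxed molecules of the two sides at B3LYP-D3(BJ)/def2-SVP in the gas phase.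

The same saddle point stands at a barrier of 30.6 kcal/mol in electronic energy above the reactant at its lowest located minimum at B3LYP/def2-SVP//B3LYP-D3(BJ)/def2-SVP in the gas phase. The overall step comes out as a -9.1 kcal/mol reaction energy in electronic energy between the separate, relaxed molecules of the two sides at B3LYP/def2-SVP//B3LYP-D3(BJ)/def2-SVP in the gas phase. At B3LYP-D3(BJ)/def2-SVP, in electronic energy, the D3(BJ) dispersion term moves the barrier, counted from the reactant at its lowest located minimum, by 0.2 kcal/mol, which counts as about the same.

Three further levels remain, each with its own functional and its own basis set. The first of them assigns the step a barrier of 40.0 kcal/mol in electronic energy above the reactant at its lowest located minimum at M06-2X/6-31G(d)//B3LYP-D3(BJ)/def2-SVP in the gas phase. Beside that barrier stands a 2.5 kcal/mol reaction energy in electronic energy between the separate, relaxed molecules of the two sides at M06-2X/6-31G(d)//B3LYP-D3(BJ)/def2-SVP in the gas phase. In electronic energy in the gas phase, the change from B3LYP-D3(BJ)/def2-SVP to M06-2X/6-31G(d)//B3LYP-D3(BJ)/def2-SVP raises the barrier, counted from the reactant at its lowest located minimum, by 9.6 kcal/mol.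

What about the second of the three? For the same saddle point it has a barrier of 33.8 kcal/mol in electronic energy above the reactant at its lowest located minimum at PBE0-D3(BJ)/def2-TZVP//B3LYP-D3(BJ)/def2-SVP in the gas phase. The two sides of the reaction are separated by a -1.8 kcal/mol reaction energy in electronic energy between the separate, relaxed molecules of the two sides at PBE0-D3(BJ)/def2-TZVP//B3LYP-D3(BJ)/def2-SVP in the gas phase. In electronic energy in the gas phase, the change from B3LYP-D3(BJ)/def2-SVP to PBE0-D3(BJ)/def2-TZVP//B3LYP-D3(BJ)/def2-SVP raises the barrier, counted from the reactant at its lowest located minimum, by 3.4 kcal/mol.

That leaves the third. Here the saddle point stands at a barrier of 34.3 kcal/mol in electronic energy above the reactant at its lowest located minimum at ωB97X-D/6-311+G(d,p)//B3LYP-D3(BJ)/def2-SVP in the gas phase. The overall step stands at a -5.7 kcal/mol reaction energy in electronic energy between the separate, relaxed molecules of the two sides at ωB97X-D/6-311+G(d,p)//B3LYP-D3(BJ)/def2-SVP in the gas phase. In electronic energy in the gas phase, the change from B3LYP-D3(BJ)/def2-SVP to ωB97X-D/6-311+G(d,p)//B3LYP-D3(BJ)/def2-SVP raises the barrier, counted from the reactant at its lowest located minimum, by 3.9 kcal/mol.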